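Which atoms react in this step, and what is attached to them? Let us read that from the drawing, `CC(=O)O/[C:4](=[CH:9]\CCC[CH:5]=[CH2:1])[CH:2]=[CH2:6]>>CC(=O)O[C:4]1=[CH:2][CH2:6][CH2:1][C@H:5]2CCC[C@@H:9]21`. As drawn, from left to right, this step is an intramolecular Diels-Alder reaction. Start with C4: it carries the acetate ester group through its oxygen, and it is double-bonded to C9 and single-bonded to C2. C2 is double-bonded to C6, a methylene end, and these four carbons, C9, C4, C2 and C6, make up the diene, with the ester oxygen on an inner carbon. C9 carries one hydrogen and a chain of three methylene groups, and this chain ends at C5. C5 is double-bonded to C1, a second methylene end, and this pair is the dienophile. The reactant is one open chain with no ring. C6 and C1 each carry two hydrogens. The product is bicyclic, a six-membered ring fused to a five-membered ring, and the three methylene groups of the open chain belong to the latter. New on the product side are C9-C5, the fusion bond, and C6-C1. C9-C4, C2-C6 and C5-C1 each drop to a single bond, and C4-C2 rises to a double bond. The geometries come from B3LYP-D3(BJ)/def2-SVP and stay the same at both levels; reaction energies are differences between the reactant and the product, each at its lowest located minimum; electronic energies in the gas phase are used throughout. This step's reaction energy reads -31.7 kcal/mol at B3LYP-D3(BJ)/def2-SVP and -26.5 kcal/mol at B3LYP-D3(BJ)/def2-TZVP: the reaction energy shifts by +5.2 kcal/mol. Among the 360 steps counted for this class, the same change of level shifts the reaction energy by +6.1 kcal/mol in the median, by +5.0 kcal/mol to +7.9 kcal/mol in eight of ten; this step, one of those counted, lies inside that span. As to a further step of the class, the estimate of the reaction energy at B3LYP-D3(BJ)/def2-TZVP is the value at B3LYP-D3(BJ)/def2-SVP plus 6.1 kcal/mol, allowing 1.8 kcal/mol, that span's farthest reach from its median; that margin is on the change of level alone. Worked on this step, -31.7 kcal/mol plus 6.1 kcal/mol makes -25.6 kcal/mol, against -26.5 kcal/mol at B3LYP-D3(BJ)/def2-TZVP; 0.9 kcal/mol apart, inside the margin. B3LYP-D3(BJ)/def2-TZVP puts this step's reaction energy too high: on the same geometries ωB97M-V/def2-TZVP gives -35.6 kcal/mol.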